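`C/[CH:5]=[CH:1]/[CH:2]=[CH2:3].COC(=O)[CH:8]=[CH2:7]`

The question is how high the barrier of this cycloaddition stands for each of four partners of the diene `[CH2:3]=[CH:2]/[CH:1]=[CH:5]/C`, and which other quantity changes from member to member along with it.

The diene carries a methyl group on C5, one of its two reacting ends, and C3 at the other end bears only hydrogens. Each partner is a monosubstituted alkene: C7 is a methylene end, and C8 bears the group that varies. That group sits directly on a reacting atom in all four members. Written out for the methoxycarbonyl member, the reaction is `C/[CH:5]=[CH:1]/[CH:2]=[CH2:3].COC(=O)[CH:8]=[CH2:7]>>COC(=O)[C@@H:8]1[C@H:5](C)[CH:1]=[CH:2][CH2:3][CH2:7]1`. C3-C7 and C5-C8 form as new bonds between the two molecules, and the reacting atoms make a ring of six atoms at the transition state. C2-C1 rises to a double bond, while C1-C5, C3-C2 and C7-C8 each drop to a single bond. C3-C7 joins the two carbons that carry no group, and C5-C8 joins the two that do.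

The members fall into two groups by the atom bonded to C8. In three of them it is a carbonyl carbon. In `[CH2:7]=[CH:8]C(=O)OC` that carbon also bears a methoxy oxygen, in `[CH2:7]=[CH:8]C(=O)N(C)C` a nitrogen with two methyl groups, and in `[CH2:7]=[CH:8]C=O` a hydrogen. The fourth partner, `[CH2:7]=[CH:8][N+](=O)[O-]`, has a nitrogen on C8 instead, formally positive and bonded to two oxygens, one of them formally negative.

The forecaster reasoned that the methyl group would make the diene mildly electron-rich. It reasoned that the partner pulling electron density most strongly out of the alkene would then have the lowest barrier. The nitro group should be the strongest acceptor because its positive nitrogen and two oxygens would drain the alkene beyond any carbonyl. The formyl group should come next because nothing on its carbonyl carbon would push electron density back. The forecaster argued that the lone pair of the methoxy oxygen would weaken the pull of the methoxycarbonyl group. It argued that the nitrogen of the dimethylcarbamoyl group would donate better still and weaken the pull further. The forecaster expected that the barriers would rise from the nitro member through the formyl and methoxycarbonyl members to the dimethylcarbamoyl member.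

Barriers are counted from the separated molecules; unless something else is named they are given in electronic energy, in the gas phase, at ωB97M-V/def2-TZVP//B3LYP-D3(BJ)/def2-SVP. The blind forecast that the barriers would rise in the order the nitro member, the formyl member, the methoxycarbonyl member and the dimethylcarbamoyl member holds as far as the calculation tells them apart: in rising order of the barrier in electronic energy above the separated molecules at ωB97M-V/def2-TZVP//B3LYP-D3(BJ)/def2-SVP in the gas phase: the nitro member, 14.0 kcal/mol; the formyl member, 16.1 kcal/mol, and the methoxycarbonyl member, 16.2 kcal/mol, and the dimethylcarbamoyl member, 16.9 kcal/mol, about the same. The calculation spreads these barriers over a range of 2.9 kcal/mol between the lowest and the highest value of the barrier in electronic energy above the separated molecules at ωB97M-V/def2-TZVP//B3LYP-D3(BJ)/def2-SVP in the gas phase in the series.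

Which other quantity changes along with the barrier? The reaction energy comes up for inspection here. In rising order of the reaction energy in electronic energy between the separate, relaxed molecules of the two sides at ωB97M-V/def2-TZVP//B3LYP-D3(BJ)/def2-SVP in the gas phase: the nitro member, -49.5 kcal/mol; the dimethylcarbamoyl member, -45.4 kcal/mol, and the methoxycarbonyl member, -44.9 kcal/mol, about the same; the formyl member, -42.8 kcal/mol.

The next quantity is a distance in the optimised structures. In rising order of the length of C5-C8 at the transition state: the dimethylcarbamoyl member, 2.47 Å, and the methoxycarbonyl member, 2.50 Å, about the same; the formyl member, 2.60 Å, and the nitro member, 2.60 Å, about the same.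

Now the bonds themselves. Bond orders are Wiberg bond orders in the IAO basis, at B3LYP-D3(BJ)/def2-SVP. The transition state is early in all four members. How evenly do the two new bonds change? In rising order of the synchronicity at the transition state: the formyl member, 0.60, and the nitro member, 0.60, about the same; the methoxycarbonyl member, 0.71, and the dimethylcarbamoyl member, 0.74, about the same.

The members' own bonds give the detail. At the transition state of the nitro member, C5-C8 is less advanced than C3-C7. There, C3-C7 has made 46% of its change in bond order at the transition state of the nitro member, and C5-C8 has made 20% of its change in bond order. The dimethylcarbamoyl member gives the counterpart: C3-C7 has made 46% of its change in bond order at the transition state of the dimethylcarbamoyl member, and C5-C8 has made 27% of its change in bond order. For the remaining two members, C5-C8 has made 20% of its change in bond order at the transition state of the formyl member, and C5-C8 has made 25% of its change in bond order at the transition state of the methoxycarbonyl member. Over both new bonds, on average the two forming bonds stand at 33% of their change in bond order at the transition state of the nitro member, and on average the two forming bonds stand at 36% of their change in bond order at the transition state of the dimethylcarbamoyl member.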